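`[O:10]=[CH:3][CH2:9][OH:5].[OH:1][N:4]=[O:2]`

Three bonds have to be made, C9-N4, C3-O5 and O10-H1, and two have to be broken, C9-O5 and O1-H1. The reactants are `[O:10]=[CH:3][CH2:9][OH:5]` and `[O:2]=[N:4][OH:1]`, the product `[O:2]=[N+:4]([O-:1])[CH2:9][CH:3]([OH:10])[OH:5]`. O5 leaves C9 and ends up on C3, N4 takes its place on C9, and H1 passes from O1 to O10. C3-O10 drops to a single bond. The product carries two hydroxyl groups on C3 and a nitro group on C9.

What shape do these atoms take at the transition state? Seven of the eight named atoms form a ring there, and a bond that changes only in its computed order, N4-O2, lies outside it. The saddle point and the minima on both sides were optimised at B3LYP-D3(BJ)/def2-SVP in the gas phase, and every other level in what comes is a single point on those structures.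

How high is the saddle point at the level of its own geometry? The level is B3LYP-D3(BJ)/def2-SVP in the gas phase and the energies are given in electronic energy, unless something else is named; a barrier is counted from the separated molecules. For this step the calculation finds a 40.8 kcal/mol barrier in electronic energy above the separated molecules at B3LYP-D3(BJ)/def2-SVP in the gas phase.

What does a single point at B3LYP/def2-SVP give for the same step? It comes out as a 44.1 kcal/mol barrier in electronic energy above the separated molecules at B3LYP/def2-SVP//B3LYP-D3(BJ)/def2-SVP in the gas phase. In electronic energy in the gas phase, the change from B3LYP-D3(BJ)/def2-SVP to B3LYP/def2-SVP//B3LYP-D3(BJ)/def2-SVP raises the barrier, counted from the separated molecules, by 3.3 kcal/mol.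

Another level comes next. What barrier stands there? On those geometries the step has a 48.0 kcal/mol barrier in electronic energy above the separated molecules at M06-2X/def2-TZVP//B3LYP-D3(BJ)/def2-SVP in the gas phase. In electronic energy in the gas phase, the change from B3LYP-D3(BJ)/def2-SVP to M06-2X/def2-TZVP//B3LYP-D3(BJ)/def2-SVP raises the barrier, counted from the separated molecules, by 7.1 kcal/mol.

One level remains. What does it give on those geometries? Here the calculation arrives at a 47.2 kcal/mol barrier in electronic energy above the separated molecules at ωB97M-V/def2-TZVP//B3LYP-D3(BJ)/def2-SVP in the gas phase. In electronic energy in the gas phase, the change from B3LYP-D3(BJ)/def2-SVP to ωB97M-V/def2-TZVP//B3LYP-D3(BJ)/def2-SVP raises the barrier, counted from the separated molecules, by 6.4 kcal/mol.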